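Let us begin with what is on the board: `O=c1o[cH:4][cH:1][cH:7][c:5]1F.C1CC1[C:3]#[CH:9]>>O=C1O[C@@H:4]2[CH:1]=[CH:7][C@@:5]1(F)[CH:9]=[C:3]2C1CC1`. C5 carries the fluorine and sits next to the ring carbonyl carbon. C4 carries a hydrogen and sits next to the ring oxygen. In the other partner, C3 bears the cyclopropyl group and C9 bears a hydrogen. Two bonds form, C5-C9 and C4-C3.

The step drawn here, read from left to right, is a Diels-Alder reaction of a 2-pyrone with an alkyne.

What would we expect from these structures alone? One would expect the ring to act as a four-carbon diene with C4 and C5 as its ends. The forecaster reasoned that the carbonyl and the fluorine would make this ring electron-poor. It judged the cyclopropyl group to be a mild donor. The electronic mismatch should then be weak. The barrier should look like that of an unactivated diene with an unactivated alkyne. The forecaster expected some extra cost for building the quaternary fluorinated carbon at C5 and for bending the linear alkyne. The forecaster reasoned that trading two pi bonds for two sigma bonds would be strongly favorable. It expected lost conjugation in the ring and the new bicyclic framework to eat part of that gain. The reaction should still come out clearly downhill in electronic energy.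

Before we write any energy, we fix our terms: unless something else is named, an energy here is an electronic energy at ωB97M-V/def2-TZVP on geometries from B3LYP-D3(BJ)/def2-SVP in the gas phase, and a barrier is counted from the separated molecules. How high is the saddle point? The calculation finds a barrier in electronic energy above the separated molecules at ωB97M-V/def2-TZVP//B3LYP-D3(BJ)/def2-SVP in the gas phase that comes to 21.3 kcal/mol.

The blind forecast of 27.0 kcal/mol for the barrier in electronic energy above the separated molecules at ωB97M-V/def2-TZVP//B3LYP-D3(BJ)/def2-SVP in the gas phase was 5.7 kcal/mol too high.

That is one number for the saddle point, and we can now go through the others, one kind of energy at a time. Zero-point energy is the vibrational energy a molecule keeps even in its lowest vibrational state. Including it, we have a barrier in electronic energy with zero-point energy above the separated molecules at ωB97M-V/def2-TZVP//B3LYP-D3(BJ)/def2-SVP in the gas phase that comes to 22.0 kcal/mol. Enthalpy brings a barrier in enthalpy above the separated molecules at ωB97M-V/def2-TZVP//B3LYP-D3(BJ)/def2-SVP in the gas phase that comes to 21.6 kcal/mol. Free energy brings a barrier in free energy (harmonic, 1 atm) above the separated molecules at ωB97M-V/def2-TZVP//B3LYP-D3(BJ)/def2-SVP in the gas phase that comes to 34.7 kcal/mol. With Grimme's treatment of the low modes, we write a barrier in free energy (low modes after Grimme, 1 atm) above the separated molecules at ωB97M-V/def2-TZVP//B3LYP-D3(BJ)/def2-SVP in the gas phase that comes to 35.5 kcal/mol. Moving to the other standard state, we find a barrier in free energy (harmonic, 1 M) above the separated molecules at ωB97M-V/def2-TZVP//B3LYP-D3(BJ)/def2-SVP in the gas phase that comes to 32.9 kcal/mol. That standard state with Grimme's low modes leaves us a barrier in free energy (low modes after Grimme, 1 M) above the separated molecules at ωB97M-V/def2-TZVP//B3LYP-D3(BJ)/def2-SVP in the gas phase that comes to 33.6 kcal/mol.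

From where do we count? So far every count starts at the separated molecules. The two partners can also sit together as a complex, and the path begins at that minimum. Counted from the complex of the two partners the barrier in electronic energy at B3LYP-D3(BJ)/def2-SVP in the gas phase is 6.6 kcal/mol higher than counted from the separated molecules. Keep basis-set superposition in mind: with a double-zeta basis, partners that sit close use each other's basis functions, so the complex and the saddle point both come out a few kcal/mol too low relative to the separated molecules.

Returning to the complex as our zero, we have a barrier in electronic energy above the complex of the two partners at ωB97M-V/def2-TZVP//B3LYP-D3(BJ)/def2-SVP in the gas phase that comes to 26.1 kcal/mol. In free energy, from that same complex, the calculation has a barrier in free energy (harmonic, 1 M) above the complex of the two partners at ωB97M-V/def2-TZVP//B3LYP-D3(BJ)/def2-SVP in the gas phase that comes to 29.6 kcal/mol.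

Now to where the step leads. The path has a -35.5 kcal/mol reaction energy in electronic energy between the minima at the two ends of the path at ωB97M-V/def2-TZVP//B3LYP-D3(BJ)/def2-SVP in the gas phase. It also has a -30.7 kcal/mol reaction energy in electronic energy between the minima at the two ends of the path at B3LYP-D3(BJ)/def2-SVP in the gas phase. The step has a -40.7 kcal/mol reaction energy in electronic energy between the separate, relaxed molecules of the two sides at ωB97M-V/def2-TZVP//B3LYP-D3(BJ)/def2-SVP in the gas phase.

The blind forecast of -28.0 kcal/mol for the reaction energy in electronic energy between the separate, relaxed molecules of the two sides at ωB97M-V/def2-TZVP//B3LYP-D3(BJ)/def2-SVP in the gas phase was 12.7 kcal/mol too high.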